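Let us put the step on the board, `Fc1ccccc1[C:5]1=[CH:6][C@@H:3]([SiH3:4])[CH:8]=[CH:9]1>>Fc1ccccc1[C:5]1=[CH:9][C@H:8]([SiH3:4])[CH:3]=[CH:6]1`, and name the bonds: Si4-C8 has to be made and Si4-C3 has to be broken. The silyl group leaves C3 and lands on C8, and these two carbons are direct neighbours in the five-membered ring. The ring's double bonds have to move as well: C3-C6 rises to a double bond and C9-C5 rises to a double bond, while C8-C9 drops to a single bond and C5-C6 drops to a single bond. The fluorophenyl group stays on C5 throughout.

The step drawn here, read from left to right, is a [1,5]-sigmatropic shift of a silyl group around a cyclopentadiene ring.

Now let us strip the labels from the two sides. Both carry the same groups at the same ring positions, and the drawn mark of handedness at the silyl-bearing carbon differs. That leaves us with three questions. How high is the saddle point that carries the silyl group from C3 to C8? What energy separates the two sides? And how far do these numbers differ from level to level?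

The saddle point and the minima on both sides were optimised at B3LYP-D3(BJ)/def2-SVP, in gas phase; every other level we take up is a single point on those optimised structures.

Unless something else is named, an energy here is an electronic energy at B3LYP-D3(BJ)/def2-SVP in the gas phase, and a barrier is counted from the reactant at its lowest located minimum. We start with the level of the structures themselves, where the calculation gives a barrier of 14.6 kcal/mol in electronic energy above the reactant at its lowest located minimum at B3LYP-D3(BJ)/def2-SVP in the gas phase. For the step as a whole, we write down a 0.0 kcal/mol reaction energy in electronic energy between the separate, relaxed molecules of the two sides at B3LYP-D3(BJ)/def2-SVP in the gas phase.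

Next on the board is B3LYP/def2-SVP. The single points there give a barrier of 15.0 kcal/mol in electronic energy above the reactant at its lowest located minimum at B3LYP/def2-SVP//B3LYP-D3(BJ)/def2-SVP in the gas phase. The two sides come out with a 0.0 kcal/mol reaction energy in electronic energy between the separate, relaxed molecules of the two sides at B3LYP/def2-SVP//B3LYP-D3(BJ)/def2-SVP in the gas phase. In electronic energy in the gas phase, the change from B3LYP-D3(BJ)/def2-SVP to B3LYP/def2-SVP//B3LYP-D3(BJ)/def2-SVP moves the barrier, counted from the reactant at its lowest located minimum, by 0.4 kcal/mol, which counts as about the same.

We then turn to PBE0-D3(BJ)/def2-SVP. Here we write down a barrier of 12.1 kcal/mol in electronic energy above the reactant at its lowest located minimum at PBE0-D3(BJ)/def2-SVP//B3LYP-D3(BJ)/def2-SVP in the gas phase. For the two sides, the calculation has a 0.0 kcal/mol reaction energy in electronic energy between the separate, relaxed molecules of the two sides at PBE0-D3(BJ)/def2-SVP//B3LYP-D3(BJ)/def2-SVP in the gas phase. In electronic energy in the gas phase, the change from B3LYP-D3(BJ)/def2-SVP to PBE0-D3(BJ)/def2-SVP//B3LYP-D3(BJ)/def2-SVP lowers the barrier, counted from the reactant at its lowest located minimum, by 2.5 kcal/mol.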